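What could the forecaster see? It saw the structures and the bonds that change. It saw no number from the calculation. I begin with the step as drawn: `C1([C@]([NH+:8]2CCCC2)([O-:7])OC)=NO[C@@H](C[C@@H](N)C(O)=O)[C@H]1C.c1ccc[nH:5][c:4]1=[O:10]>>C1CC[N:8](C1)[C@@](C1=NO[C@H]([C@H]1C)C[C@@H](N)C(=O)O)([OH:7])OC.[c:4]1([OH:10])[n:5]cccc1`

In kind, the step is a proton relay by way of 2-pyridone which converts a zwitterionic tetrahedral adduct into the neutral one.

I read the structures. In the substrate, O7 carries the negative charge and N8 carries the positive one. N8 bears H8. In the pyridone, N5 bears H5, and O10 is the carbonyl oxygen on C4. Two bonds form, O7-H5 and H8-O10. Two bonds break, N8-H8 and N5-H5.

What would someone make of this with no numbers? The forecaster reasoned that charge separation on atoms bonded to the same carbon would be very costly in the gas phase. It reasoned that the bare alkoxide would be far more basic than the pyridone nitrogen anion. The forecaster thought that the two oxygens on the attached carbon would make H8 unusually acidic. Both proton motions should therefore be favoured. It reasoned that close contacts in the reactants would hold each proton near its new partner. The barrier should then be mostly the cost of moving protons over short distances and adjusting the ring array.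

The forecaster pictured O7 as the strongest driving force. It expected O7 to pull H5 off N5 and leave the pyridone partly anionic. That should make O10 more basic. H8 should then move toward O10. It concluded that H8 would belong mainly to N8 at the saddle. N8-H8 should be stretched there, and H8-O10 should be long, a tight contact short of a shared proton.

Now I turn to the calculation. A neural network potential named OrbMol v2 gave both geometries and energies. Numbers mean gas-phase electronic energy, counted from the minimum at the start of the path; at the start of the path the molecules form a single complex.

How high is the step? The calculation returns a 4.3 kcal/mol barrier. The blind guess of 2.5 kcal/mol for the barrier turned out 1.8 kcal/mol too low. Next comes a reaction energy of -1.0 kcal/mol from the first minimum to the last, the products staying together as one complex. Only one starting arrangement and conformer of the partners was followed.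

Now the geometry, with H5 to begin. In the reactants N5 bears it, with N5-H5 of length 1.05 Å at the path's reactant end. The saddle point shows an N5-H5 distance of 1.35 Å in the transition structure and O7-H5 measuring 1.15 Å at the saddle point. In the products O7 bears it, with O7-H5 of length 0.99 Å at the path's end.

I want bond orders as well. GFN2-xTB gave the Wiberg bond orders. At the saddle point I read an O7-H5 bond order of 0.51 at the transition state and an N5-H5 bond order of 0.36. For H8 I read an N8-H8 bond order of 0.71 and an H8-O10 bond order of 0.18. In the ring, C4 and O10 show an O10-C4 bond order of 1.41.

Now the lengths around H8. In the reactants N8 bears it, with an N8-H8 distance of 1.04 Å at the start of the path. The saddle point shows an N8-H8 distance of 1.09 Å at the transition state. The forecast of 1.11 Å for N8-H8 ended up 0.02 Å too long.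

One bond remains. In the products O10 bears the former H8, with H8-O10 measuring 1.00 Å at the path's end. The saddle point shows H8-O10 of length 1.50 Å in the transition state. The guess of 1.52 Å for H8-O10 came out 0.02 Å too long. The potential imitates ωB97M-V with def2-TZVPD. The energy of the saddle point was lowered by three tenths of a kcal/mol, a shift fitted to DFT on similar steps. Zero-point energy is not part of the electronic energies, while a hydrogen moves in this step.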